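The bonds to make and break, by atom label, in `CCOC[CH:1]=[O+:4][BH-:3](C)C>>CCOC[CH2:1][O:4][B:3](C)C`: H3-C1 has to be made and B3-H3 has to be broken.

As drawn, from left to right, this step is a hydride shift from boron to carbon in the Lewis adduct of a borane and a carbonyl compound.

I start with the left side of the drawing. The reactant is a single molecule, with boron already attached to the carbonyl oxygen, and O4 links C1 to B3. C1 is the carbonyl carbon. It carries one hydrogen of its own and a methylene group, and that methylene group carries an ethoxy group. One carbon therefore stands between C1 and the ether oxygen, which is an unlabelled atom and keeps its two bonds on both sides of the arrow. B3 carries two methyl groups, the oxygen O4 and the hydrogen H3, which makes four bonds to boron. The drawing puts a formal plus charge on O4 and a formal minus charge on B3, and the molecule as a whole is neutral.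

Now the right side. H3 has gone from boron and stands on C1. C1 carries two hydrogens, the former H3 and the one it started with, along with the methylene group and O4, which makes four neighbours where the reactant has three. C1-O4 drops to a single bond. B3 keeps both methyl groups and O4, which makes three bonds to boron, and both formal charges are gone. B3-O4 is drawn as a single bond on both sides. The product is a dimethylboron group on the oxygen of an ethoxyethyl chain, so the molecule holds two oxygens: O4 between carbon and boron, and the ether oxygen between two carbons.

The hydrogen H3 is the one atom that changes partners. B3 and C1, the two atoms it moves between, are both bonded to O4 on both sides of the arrow. The ethyl group, the ether oxygen, the methylene group and the two methyl groups on boron are drawn the same in reactant and product.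

Energies are electronic, at B3LYP-D3(BJ)/def2-SVP in the gas phase, counted from the minimum at the reactant end of the path; how far a bond has come means the share made of its change in Wiberg bond order between the path's two ends.

The step has a barrier of 11.0 kcal/mol and a reaction energy of -46.4 kcal/mol.

The saddle point in numbers: H3-C1 1.94 Å (bond order 0.10) and B3-H3 1.26 Å (bond order 0.80).

There the two forming and breaking bonds have come 13% of their way on the mean; in its class, 180 steps computed alike, the median is 11% and eight of ten lie between 4% and 14%: this step lies at the upper edge of that span, within a point of its end.

Halved at the median of their reaction energies, -37.6 kcal/mol, these steps show a median of 12% at the saddle points of the more downhill half and of 9% in the other half: 3 points apart, the more downhill half the further along, but step by step the tie is weak (a correlation of -0.23 between reaction energy and progress; short of -0.50): in this class the two halves do not part clearly; this step is of the more downhill half.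

Beside two other classes computed alike, from the most downhill on, each with its median reaction energy and the median of how far the bonds have come at its saddle points: this step's own class, 180 steps: -37.6 kcal/mol, 11%; 97 steps of the kind a [3,3]-sigmatropic rearrangement of an allylic imidate to an amide (the Overman type): -19.2 kcal/mol, 45%; 344 steps of the kind a [1,7]-sigmatropic hydrogen shift: -0.8 kcal/mol, 50%.

A next step of this step's class has 7 points to allow for around the class's median: eight of ten or more of its steps keep within that.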